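I start from the drawing: `CC[N+:7](=[CH2:9])[O-:2].Clc1cccc([C:3]#[CH:4])c1>>CC[N:7]1[CH2:9][CH:4]=[C:3](c2cccc(Cl)c2)[O:2]1`. The forecaster reasoned that C9 would reach C4 ahead of O2 reaching C3. I pause on that thought and read the structures for myself.

As drawn, from left to right, this step is a 1,3-dipolar cycloaddition of a nitrone to an alkyne. Partner A is `[CH2:9]=[N+:7]([O-:2])CC`, which bears O2, N7 and C9, and partner B is `[CH:4]#[C:3]c1cccc(Cl)c1`, which bears C3 and C4. N7 carries the ethyl group and is bonded to both C9 and O2. C4 is the terminal alkyne carbon. C3 bears the chlorophenyl ring. Two bonds form: C9-C4 and O2-C3. C9-N7 drops to a single bond, and C3-C4 drops from a triple to a double bond. The drawn product holds a ring of five atoms: O2, N7, C9, C4 and C3. I have the atoms straight now, and I commit to that reading.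

Back to the forecaster. The forecaster argued that the orbital coefficient on C9 and the open position of C4 would favour that contact. It reasoned that C3 would carry the aryl group and a partial positive charge as the carbon-carbon bond developed. The forecaster expected C9-C4 to be the shorter of the two partial bonds. It guessed a length for each.

The forecaster reasoned that the alkyne would have to bend and that neither partner would be activated. It guessed a figure for the barrier from those two thoughts. The forecaster expected both partners to distort and both new bonds to be partial at the transition state, so the transition state should lie midway along the path.

That is the whole forecast. Now the calculation. I begin with the carbon-carbon contact.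

The optimised structure has C9-C4 measuring 2.09 Å at the transition state. The forecast of 2.15 Å for C9-C4 turned out 0.06 Å too long, which counts as a hit.

I turn to the carbon-oxygen contact. The same structure has O2-C3 measuring 2.29 Å. The forecast of 2.30 Å for O2-C3 turned out 0.01 Å too long, which counts as a hit.

I want the end of the path as well, for scale. The path closes with C9-C4 measuring 1.50 Å at the product end of the path and O2-C3 measuring 1.37 Å. Geometry is done, and I move on.

Energies come next, and they need a convention. The level is ωB97M-V/def2-TZVP//B3LYP-D3(BJ)/def2-SVP in the gas phase, the energies are given in electronic energy and a barrier is counted from the separated molecules, unless something else is named. I take the two figures for the climb one at a time. The step faces a barrier that comes to 6.5 kcal/mol in electronic energy above the separated molecules at B3LYP-D3(BJ)/def2-SVP in the gas phase. The same saddle point carries a barrier that comes to 12.5 kcal/mol in electronic energy above the separated molecules at ωB97M-V/def2-TZVP//B3LYP-D3(BJ)/def2-SVP in the gas phase. The blind forecast of 16.5 kcal/mol for the barrier in electronic energy above the separated molecules at ωB97M-V/def2-TZVP//B3LYP-D3(BJ)/def2-SVP in the gas phase turned out 4.0 kcal/mol too high.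

What does the whole step deliver? The calculation has a -51.0 kcal/mol reaction energy in electronic energy between the separate, relaxed molecules of the two sides at ωB97M-V/def2-TZVP//B3LYP-D3(BJ)/def2-SVP in the gas phase. I note it and go back to the saddle point.

What does reaching that shape cost each partner? The electronic distortion energy of partner A at B3LYP-D3(BJ)/def2-SVP in the gas phase, 11.2 kcal/mol, is larger than that of partner B, 9.3 kcal/mol. Once both are in shape, they interact. The computed figure for that is an electronic interaction energy of -13.9 kcal/mol between the two distorted partners at the transition state at B3LYP-D3(BJ)/def2-SVP in the gas phase.

Which orbital pair lies closer? I check both directions. The gap from the HOMO of partner A to the LUMO of partner B at B3LYP-D3(BJ)/def2-SVP, 4.7 eV, is smaller than the gap from the HOMO of partner B to the LUMO of partner A at B3LYP-D3(BJ)/def2-SVP, 6.0 eV. I commit to that and leave the orbitals.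

One question remains: how far along the path does the saddle point stand? I need the bonds for that. By bond order is meant the Wiberg bond order in the IAO basis, by charge the IAO charge, at B3LYP-D3(BJ)/def2-SVP. The two new bonds show a C9-C4 bond order of 0.40 at the transition state and an O2-C3 bond order of 0.23. C9-C4 has covered 39% of the way to its product bond order. O2-C3 has covered 22% of the way to its product bond order. The two forming bonds have made 31% of their change in bond order on average. The blind forecast that the transition state would be central does not hold: the transition state is early.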